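Two bottles, the diene `Cl/[CH:2]=[CH:8]/[CH:5]=[CH2:1]` and the nitroso compound `C[N:7]=[O:4]`, and four ways to join them. C2 carries the chlorine, C1 is the bare methylene end, and the partner offers N7 and O4 to the two ends of the diene. On the meta paths, drawn as `Cl/[CH:2]=[CH:8]/[CH:5]=[CH2:1].C[N:7]=[O:4]>>C[N:7]1[CH2:1][CH:5]=[CH:8][C@H:2](Cl)[O:4]1`, C1-N7 and C2-O4 form. On the ortho paths, drawn as `Cl/[CH:2]=[CH:8]/[CH:5]=[CH2:1].C[N:7]=[O:4]>>C[N:7]1[C@H:2](Cl)[CH:8]=[CH:5][CH2:1][O:4]1`, the partner's two atoms swap ends: C2-N7 and C1-O4 form. Either way a six-membered ring closes with N7 and O4 next to each other, and the chlorine ends up on the ring carbon beside O4 in `C[N:7]1[CH2:1][CH:5]=[CH:8][C@H:2](Cl)[O:4]1` and beside N7 in `C[N:7]1[O:4][CH2:1][CH:5]=[CH:8][C@H:2]1Cl`. In every case C5-C8 rises to a double bond, while C1-C5, C8-C2 and N7-O4 each drop to a single bond. Each orientation also comes in an exo and an endo form, which gives four paths from the same two reactants, and at each transition state the reacting atoms form a ring of six atoms.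

For the bonds in what comes next, the bond orders are of Wiberg's kind, in the IAO basis, at B3LYP-D3(BJ)/def2-SVP. Three things are open for anyone planning this ring closure. How far has each new bond come at each transition state? How high is each barrier? What sets the four transition states apart?

Start with the exo meta path, where C1 meets N7 and C2 meets O4. There C1-N7 has made 49% of its change in bond order at the transition state of the exo meta path, and C2-O4 has made 23% of its change in bond order. For the pair, the two forming bonds have made 36% of their change in bond order on average.

Now take the endo ortho path, where C2 meets N7 and C1 meets O4. Here C2-N7 has made 44% of its change in bond order at the transition state of the endo ortho path, and C1-O4 has made 16% of its change in bond order. For the pair, the two forming bonds have made 30% of their change in bond order on average.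

The exo ortho path forms the same two bonds. In the optimised structure C2-N7 has made 42% of its change in bond order at the transition state of the exo ortho path, and C1-O4 has made 33% of its change in bond order. Over the pair, the two forming bonds have made 37% of their change in bond order on average.

The endo meta path goes back to the meta bonds. Its structure has it that C1-N7 has made 44% of its change in bond order at the transition state of the endo meta path, and C2-O4 has made 12% of its change in bond order. Over the pair, the two forming bonds have made 28% of their change in bond order on average. One thing the four share: the transition state is early in all four paths.

Now the climb to each transition state. Barriers are counted from the separated molecules; unless something else is named they are given in electronic energy, in the gas phase, at ωB97M-V/def2-TZVP//B3LYP-D3(BJ)/def2-SVP. Set side by side, in rising order of the barrier in electronic energy above the separated molecules at ωB97M-V/def2-TZVP//B3LYP-D3(BJ)/def2-SVP in the gas phase: the endo meta path, 13.2 kcal/mol, and the endo ortho path, 13.6 kcal/mol, about the same; the exo meta path, 21.4 kcal/mol, and the exo ortho path, 22.0 kcal/mol, about the same. For the two endo paths, the barrier in electronic energy above the separated molecules at ωB97M-V/def2-TZVP//B3LYP-D3(BJ)/def2-SVP in the gas phase of the endo meta path and that of the endo ortho path lie 0.4 kcal/mol apart, which counts as about the same. On that pair, the endo meta path and the endo ortho path lie too close to name a winner. Between the two meta forms, the barrier in electronic energy above the separated molecules at ωB97M-V/def2-TZVP//B3LYP-D3(BJ)/def2-SVP in the gas phase of the exo meta path lies 8.2 kcal/mol above that of the endo meta path. Across the two remaining corners of the fork, the barrier in electronic energy above the separated molecules at ωB97M-V/def2-TZVP//B3LYP-D3(BJ)/def2-SVP in the gas phase of the endo meta path lies 8.8 kcal/mol below that of the exo ortho path.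

Where the four paths end up is a separate question. The exo meta path has a reaction energy of -35.8 kcal/mol in electronic energy between the separate, relaxed molecules of the two sides at ωB97M-V/def2-TZVP//B3LYP-D3(BJ)/def2-SVP in the gas phase on the exo meta path. The endo ortho path has a reaction energy of -38.7 kcal/mol in electronic energy between the separate, relaxed molecules of the two sides at ωB97M-V/def2-TZVP//B3LYP-D3(BJ)/def2-SVP in the gas phase on the endo ortho path. The exo ortho path has a reaction energy of -38.7 kcal/mol in electronic energy between the separate, relaxed molecules of the two sides at ωB97M-V/def2-TZVP//B3LYP-D3(BJ)/def2-SVP in the gas phase on the exo ortho path. The endo meta path has a reaction energy of -34.8 kcal/mol in electronic energy between the separate, relaxed molecules of the two sides at ωB97M-V/def2-TZVP//B3LYP-D3(BJ)/def2-SVP in the gas phase on the endo meta path.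

Back to the transition states, one question at a time. Which new bond has come further on the exo meta path and on the two endo paths? In the computed structures, at the transition state of the exo meta path, C2-O4 is less advanced than C1-N7. For the endo pair, C2-N7 is further along than C1-O4 at the transition state of the endo ortho path, and at the transition state of the endo meta path, C2-O4 is less advanced than C1-N7.

How evenly do the two new bonds move on each path? Set out path by path, in rising order of the synchronicity at the transition state: the endo meta path, 0.43; the endo ortho path, 0.52; the exo meta path, 0.65; the exo ortho path, 0.88.

Does the barrier go along with the mean share of change in the two forming bonds at the transition state?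

Among the four paths, in every pair that differs in both, the lower barrier in electronic energy above the separated molecules at ωB97M-V/def2-TZVP//B3LYP-D3(BJ)/def2-SVP in the gas phase goes with the smaller mean share of their change in bond order that the two forming bonds have made at the transition state.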